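What happens to this lactone ring when it comes apart, and what does each ring atom end up holding?

Start with the groups on the reacting atoms, in the reaction as drawn: `CC(C)=[C:2]1[O:4][C:8](=O)[C@H:6]1c1ccoc1>>CC(C)=[C:2]=[O:4].O=[C:8]=[CH:6]c1ccoc1`. The step drawn here, read from left to right, is a [2+2] cycloreversion of a 4-alkylidene beta-lactone to two ketenes.

The reactant, `CC(C)=[C:2]1[O:4][C:8](=O)[C@H:6]1c1ccoc1`, has a ring of four atoms: C2, O4, C8 and C6. C2 carries a double bond out of the ring to a carbon with two methyl groups, the isopropylidene group. O4 is the ring oxygen, bonded to C2 and to C8. C8 is the carbonyl carbon of the lactone: besides O4 and C6 it holds an oxygen of its own by a double bond. C6 is the one stereocentre in the drawing. It holds a hydrogen and a furan ring, and the furan is joined to it through a beta carbon.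

Now take the bonds of the ring one by one. Two of them break, C6-C2 and C8-O4, and these two share no atom. The other two stay and change their order: C6-C8 rises to a double bond, and O4-C2 rises to a double bond. The isopropylidene double bond, the carbonyl bond on C8 and the furan ring take no part in these changes.

Two ketenes stand where the ring stood, and each ketene carbon now bears two double bonds. In `CC(C)=[C:2]=[O:4]`, C2 holds O4 on one side and the carbon with the two methyl groups on the other. In `O=[C:8]=[CH:6]c1ccoc1`, C8 holds its own oxygen on one side and C6 on the other, and C6 bears the hydrogen and the furan ring.

Counted from the reactant at its lowest located minimum; in this class one molecule passes through the saddle point; all at B3LYP-D3(BJ)/def2-SVP in the gas phase, the geometries and harmonic frequencies too. Added here is the change in zero-point energy, the energy that a molecule's vibrations keep even at absolute zero. 52.0 kcal/mol in electronic energy, 49.0 kcal/mol with zero-point energy: a correction of -3.0 kcal/mol. 55 reactions of the class are counted: their median correction is -2.8 kcal/mol, and four of five run from -3.1 kcal/mol to -2.6 kcal/mol. What to try on a further reaction of the class: take off 2.8 kcal/mol, allow a margin of 0.3 kcal/mol; at least four cases in five stayed inside that. 52.0 kcal/mol less 2.8 kcal/mol leaves 49.2 kcal/mol; computed: 49.0 kcal/mol; the gap, 0.2 kcal/mol, lies inside the margin.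

How often such an estimate holds was counted on some computed cases of the class; for further cases it may hold less often.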